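Start with what the forecaster could see: the two drawn molecules, the ring they make, the bonds that change, and the method to be used. What could it not see? Any energy, any length, any bond order. Here is the reaction with its labels: `N#C[C:6]#[N+:8][O-:7].CC(=O)/[CH:3]=[CH:9]/C(F)(F)F>>CC(=O)[C@@H:3]1[C:6](C#N)=[N:8][O:7][C@H:9]1C(F)(F)F`. To fix the names, partner A is `N#C[C:6]#[N+:8][O-:7]`, which bears C6, O7 and N8, and partner B is `CC(=O)/[CH:3]=[CH:9]/C(F)(F)F`, which bears C3 and C9. Read the drawing with me. C6 bears a cyano group and is joined to N8, which is joined to O7. C3 bears the acetyl group and C9 bears the trifluoromethyl group. The bond C6-C3 forms and the bond O7-C9 forms, and a ring of five atoms closes in the product.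

How did the reasoning go from there? The forecaster reasoned that the cyano group leaves C6 short of electrons. It thought that the acetyl and trifluoromethyl groups do the same to C3 and C9. With both molecules depleted, the forecaster expected no clean pairing of a giver and a taker of electrons. The forecaster argued that the three-atom component is reactive all the same, so it expected a barrier somewhat above the bottom of the range for additions of this kind. On the lengths, the forecaster expected the carbon-carbon contact to be the tighter of the two. It reasoned that C3 carries the greater share of the alkene's frontier orbital, and it mistakenly thought the oxygen end to be the weaker nucleophile, though in a nitrile oxide such as partner A the oxygen is the more nucleophilic end. The forecaster expected the carbon-oxygen contact to be noticeably longer. It inferred that both contacts would stand well away from their final values, so the saddle point should come early on the path.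

Now the calculation, one thing after the other. On the course of the path, the path has a single stage. What does the carbon-carbon contact look like at the top? The optimised saddle point has a C6-C3 distance of 2.24 Å at the transition state, against a C6-C3 distance of 1.52 Å at the product end of the path. The blind forecast of 2.18 Å for C6-C3 at the transition state came out 0.06 Å too short, which counts as a hit. And the contact to oxygen? The same structure shows an O7-C9 distance of 2.25 Å, and the ring ends with an O7-C9 distance of 1.45 Å at the product end of the path. For this second distance, the blind forecast of 2.40 Å for O7-C9 at the transition state came out 0.15 Å too long, which counts as a hit.

Lengths are one measure; you can also ask how much bonding is there. A word on the bookkeeping: the charges are IAO charges and the bond orders are of Wiberg's kind, in the IAO basis, at B3LYP-D3(BJ)/def2-SVP. Side by side, the bond order of C6-C3 at the transition state, 0.27, and that of O7-C9, 0.24, are about the same. Within the alkene you find C3-C9 with a bond order of 1.58 at the transition state, and within partner A C6-N8 with a bond order of 2.00. How far along is the whole event? By this count, on average the two forming bonds stand at 27% of their change in bond order. The blind forecast that the transition state would be early holds: the saddle point is early.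

That leaves the energies, and you need a convention for them: unless something else is named, an energy here is an electronic energy with zero-point energy at ωB97X-D/def2-TZVP on geometries from B3LYP-D3(BJ)/def2-SVP in the gas phase, and a barrier is counted from the separated molecules. What does it cost to bend the two molecules into shape? On that question, the electronic distortion energy of partner A at B3LYP-D3(BJ)/def2-SVP in the gas phase, 19.1 kcal/mol, is larger than that of partner B, 5.1 kcal/mol. Against this cost stands an electronic interaction energy of -15.7 kcal/mol between the two distorted partners at the transition state at B3LYP-D3(BJ)/def2-SVP in the gas phase. Where does the reaction end? The ring lies at a reaction energy of -41.7 kcal/mol in electronic energy with zero-point energy between the separate, relaxed molecules of the two sides at ωB97X-D/def2-TZVP//B3LYP-D3(BJ)/def2-SVP in the gas phase. How high is the top, and how much depends on the method? Over the five methods, the barrier in electronic energy with zero-point energy above the separated molecules in the gas phase, always with the saddle point and the minima on both sides as optimised at B3LYP-D3(BJ)/def2-SVP, comes to 8.7 kcal/mol at B3LYP-D3(BJ)/def2-SVP, 6.6 kcal/mol at B3LYP-D3(BJ)/6-31G(d), 11.1 kcal/mol at M06-2X/6-31G(d), 10.9 kcal/mol at PBE0-D3(BJ)/def2-TZVP and 15.0 kcal/mol at ωB97X-D/def2-TZVP. On the height of the climb, the blind forecast of 13.0 kcal/mol for the barrier in electronic energy with zero-point energy above the separated molecules at ωB97X-D/def2-TZVP//B3LYP-D3(BJ)/def2-SVP in the gas phase came out 2.0 kcal/mol too low, which counts as a hit.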